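In `CC(C)O[C:5](=[O:10])[CH:8]=[C:1]=[O:3].C[C:9]#[CH:6]>>CC(C)O[c:5]1[o:10][c:9](C)[cH:6][c:1](=[O:3])[cH:8]1`, C5 carries the isopropoxy group and the carbonyl oxygen O10, and C8 carries one hydrogen and links C5 to the ketene carbon C1, which ends in O3. On the alkyne, C9 bears the methyl group and C6 bears the terminal hydrogen. O10-C9 forms and C1-C6 forms in the same step. In the drawn product, C5-C8 rises to a double bond, O10-C5 drops to a single bond, C8-C1 drops to a single bond, and C9-C6 goes from triple to double. The product `Cc1cc(=O)cc(OC(C)C)o1` holds a six-membered ring with one ring oxygen. The step drawn here, read from left to right, is a [4+2] cycloaddition of an alpha-oxoketene with an alkyne to a 4H-pyran-4-one.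

The forecaster reasoned that the alpha-oxoketene should react readily as the four-atom component. It reasoned that the alkyne should hold the barrier up because a methyl group was its only polarising substituent. The forecaster reasoned that the overall change should be strongly favourable because two pi bonds would give way to two sigma bonds in a delocalised ring.

How high is the climb? For all that follows, energies are given in electronic energy at ωB97M-V/def2-TZVP//B3LYP-D3(BJ)/def2-SVP in the gas phase, unless something else is named, and a barrier is counted from the separated molecules. The calculation arrives at a 22.6 kcal/mol barrier in electronic energy above the separated molecules at ωB97M-V/def2-TZVP//B3LYP-D3(BJ)/def2-SVP in the gas phase. The blind forecast of 23.0 kcal/mol for the barrier in electronic energy above the separated molecules at ωB97M-V/def2-TZVP//B3LYP-D3(BJ)/def2-SVP in the gas phase came out 0.4 kcal/mol too high, which counts as a hit.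

One saddle point carries a different number under each method, and with the saddle point and the minima on both sides kept as optimised at B3LYP-D3(BJ)/def2-SVP, the barrier in electronic energy above the separated molecules in the gas phase comes to 14.8 kcal/mol at B3LYP-D3(BJ)/def2-SVP, 18.3 kcal/mol at B3LYP/6-31G(d), 23.6 kcal/mol at M06-2X/def2-TZVP and 22.6 kcal/mol at ωB97M-V/def2-TZVP. Set against the first of these, going from B3LYP-D3(BJ)/def2-SVP to B3LYP/6-31G(d)//B3LYP-D3(BJ)/def2-SVP, in electronic energy in the gas phase, raises the barrier, counted from the separated molecules, by 3.5 kcal/mol. Likewise, going from B3LYP-D3(BJ)/def2-SVP to M06-2X/def2-TZVP//B3LYP-D3(BJ)/def2-SVP, in electronic energy in the gas phase, raises the barrier, counted from the separated molecules, by 8.8 kcal/mol.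

The product side comes next. The path ends with a -38.7 kcal/mol reaction energy in electronic energy between the minima at the two ends of the path at ωB97M-V/def2-TZVP//B3LYP-D3(BJ)/def2-SVP in the gas phase. The geometry's own method yields a -43.3 kcal/mol reaction energy in electronic energy between the minima at the two ends of the path at B3LYP-D3(BJ)/def2-SVP in the gas phase. The two sides show a -44.2 kcal/mol reaction energy in electronic energy between the separate, relaxed molecules of the two sides at ωB97M-V/def2-TZVP//B3LYP-D3(BJ)/def2-SVP in the gas phase. The blind forecast of -52.0 kcal/mol for the reaction energy in electronic energy between the separate, relaxed molecules of the two sides at ωB97M-V/def2-TZVP//B3LYP-D3(BJ)/def2-SVP in the gas phase came out 7.8 kcal/mol too low.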